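`[Pd:1](<-[P:2](C(C)(C)C)(C(C)(C)C)C(C)(C)C)([C@@H:4](C(=O)OC)[CH2:6]c1nc(c(n1-c1ccc(cc1)S(=O)(=O)C)-c1ccc(F)cc1)Cl)[Br:5]`

You ask what actually moves here, and the drawing answers half of that. Begin with what stays put: on both sides the imidazole ring keeps its chlorine, its fluorophenyl group and its methylsulfonylphenyl group, and the methyl ester stays on C4. Everything else happens around the metal. Here is the whole step: `[Pd:1](<-[P:2](C(C)(C)C)(C(C)(C)C)C(C)(C)C)([C@@H:4](C(=O)OC)[CH2:6]c1nc(c(n1-c1ccc(cc1)S(=O)(=O)C)-c1ccc(F)cc1)Cl)[Br:5]>>[PdH:1]<-1([Br:5])(<-[CH:4](C(OC)=O)=[CH:6]1c1nc(c(-c2ccc(cc2)F)n1-c1ccc(cc1)S(C)(=O)=O)Cl)<-[P:2](C(C)(C)C)(C(C)(C)C)C(C)(C)C`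

The step is a beta-hydride elimination at palladium. Read the metal first. At the start Pd1 carries tri-tert-butylphosphine and bromide. The organic chain reaches Pd1 through C4, and the next carbon, C6, carries the imidazole ring and H6. In the drawing Pd1-H6 forms while C6-H6 breaks; C6 joins Pd1 as part of the bound alkene. OrbMol v2 (a neural network potential) yielded the energies and coordinates.

Some things stay open in the drawing. Does H6 already feel the metal before it leaves C6? At the start H6 and C6 are held by Pd1 in an agostic contact, which the drawing leaves out. What sits across from what on the metal? On Pd1, C4 lies opposite P2 at the start and the former H6 opposite Br5 at the end, and no rearranged form was computed. Which way do the ester and the imidazole ring point along the new alkene? The bound alkene ends with its two groups on opposite sides of the double bond.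

Now take the shape at each point in turn, following H6 first. At the outset C6-H6 is 1.18 Å, at the top 1.68 Å. Pd1-H6 is 1.53 Å at the top and 1.50 Å at the finish. Then watch the carbons on the metal. At the outset Pd1-C6 is 2.33 Å, at the top 2.24 Å. Pd1-C4 runs from 2.04 Å at the outset to 2.16 Å at the top and to 2.29 Å at the finish. The chain between them turns into the alkene. At the outset C4-C6 is 1.49 Å, at the top 1.40 Å, at the finish 1.37 Å. The ligands answer as well. Pd1-Br5 moves from 2.45 Å through 2.52 Å at the top to 2.56 Å. At the top Pd1-P2 measures 2.35 Å; it is 2.41 Å at the outset and 2.32 Å at the finish.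

Last come the energies, and they carry a correction. OrbMol v2 approximates ωB97M-V/def2-TZVPD; a small network trained at that level on like steps corrected its electronic energies. The electronic energies contain no zero-point energy, while a hydrogen moves in this step. Barriers start from the first minimum, as gas-phase electronic energy. From there the step has to cross a 5.0 kcal/mol barrier. One starting conformer stands behind the barrier. The end lies 3.6 kcal/mol above the start. In one direction, forward or back, the barrier is near the error of the method.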